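B: What does it cost to open this ring?

A: The step as drawn is `CC[C@:9]1(C)[CH2:7][CH:3]=[N:2]1>>CC/[C:9](C)=[N:2]\[CH:3]=[CH2:7]`.

A: The step drawn here, read from left to right, is a four-electron ring opening of a 1-azetine.

B: Which bonds have to change?

A: The reactant holds a four-membered ring with one carbon-nitrogen double bond. C7-C9 breaks. C3-N2 drops to a single bond. N2-C9 rises to a double bond, and C7-C3 rises to a double bond.

B: Which groups sit on the reacting atoms?

A: C9 carries a methyl and an ethyl group. C7 is a methylene carbon, bonded to C3 and C9.

B: Then the transition state. How long is C7-C9 there, and how far has that bond gone?

A: The charges are IAO charges and the bond orders are of Wiberg's kind, in the IAO basis, at B3LYP-D3(BJ)/def2-SVP. The computed path begins with a C7-C9 distance of 1.57 Å at the reactant end of the path and reaches a C7-C9 distance of 2.17 Å at the transition state. The same structure has a C7-C9 bond order of 0.53. C7-C9 stands at 48% of its change in bond order.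

B: And the other three bonds that change?

A: The saddle point shows a C7-C3 bond order of 1.34, an N2-C9 bond order of 1.29 and a C3-N2 bond order of 1.60.

B: Where does that place it between the two ends, and does the path pause anywhere?

A: The saddle point is central, and the path runs in one stage.

B: Does charge shift between the two carbons of the breaking bond?

A: The calculation places C7 with a charge of -0.30 e at the reactant end of the path, beside C9 with a charge of 0.16 e. Next comes C7 with a charge of -0.39 e at the transition state, beside C9 with a charge of 0.22 e.

B: Now the cost I asked about.

A: Barriers are counted from the reactant at its lowest located minimum; unless something else is named they are given in electronic energy, in the gas phase, at ωB97M-V/def2-TZVP//B3LYP-D3(BJ)/def2-SVP. The climb comes out as a barrier of 37.6 kcal/mol in electronic energy above the reactant at its lowest located minimum at ωB97M-V/def2-TZVP//B3LYP-D3(BJ)/def2-SVP in the gas phase.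

B: And where does the open chain end up?

A: The step ends with a reaction energy of -4.0 kcal/mol in electronic energy between the separate, relaxed molecules of the two sides at ωB97M-V/def2-TZVP//B3LYP-D3(BJ)/def2-SVP in the gas phase.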